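Notes to self on `C[C:9]([CH:6]=[CH2:5])=[CH2:4].O=C/[CH:7]=[CH:3]/Cl>>C[C:9]1=[CH:6][CH2:5][C@@H:7](C=O)[C@H:3](Cl)[CH2:4]1`. Start with what sits where. In the diene `[CH2:5]=[CH:6][C:9](=[CH2:4])C` a methyl group stands on C9, an inner carbon; C4 and C5 are the two methylene ends, and C6 carries only hydrogen. In the dienophile `O=C/[CH:7]=[CH:3]/Cl` the formyl group sits on C7 and the chlorine on C3, on opposite sides of the double bond as drawn. Two bonds form: C5-C7 closes and C4-C3 closes. C5-C6, C9-C4 and C7-C3 each drop to a single bond, and C6-C9 rises to a double bond. The product `CC1=CC[C@@H](C=O)[C@H](Cl)C1` is a cyclohexene with formyl and chlorine on neighbouring saturated carbons and the methyl group on the ring double bond. At the transition state the reacting atoms form a ring of six, endo, with the formyl group s-cis to the C7-C3 double bond.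

What would one say blind? The forecaster reasoned that the formyl group activates the dienophile toward a diene enriched by its methyl group. It thought that the chlorine gets in the way and would add no real activation, so the forecaster expected a barrier of middling height. For the reaction energy, the forecaster argued that trading two pi bonds for two sigma bonds should release a lot of energy. It reasoned that the substituents on the saturated carbons would change this hardly at all, and that the trisubstituted double bond should help slightly.

Convention before any energy: what follows is electronic energy at ωB97M-V/def2-TZVP on geometries from B3LYP-D3(BJ)/def2-SVP in the gas phase wherever nothing else is named, with each barrier counted from the separated molecules. For this saddle point the calculation gives a 17.1 kcal/mol barrier in electronic energy above the separated molecules at ωB97M-V/def2-TZVP//B3LYP-D3(BJ)/def2-SVP in the gas phase. On the height of the step, the blind forecast of 21.0 kcal/mol for the barrier in electronic energy above the separated molecules at ωB97M-V/def2-TZVP//B3LYP-D3(BJ)/def2-SVP in the gas phase lies 3.9 kcal/mol over the calculated value. The two sides of the equation are separated by a reaction energy in electronic energy between the separate, relaxed molecules of the two sides at ωB97M-V/def2-TZVP//B3LYP-D3(BJ)/def2-SVP in the gas phase that comes to -48.1 kcal/mol. The blind forecast of -36.0 kcal/mol for the reaction energy in electronic energy between the separate, relaxed molecules of the two sides at ωB97M-V/def2-TZVP//B3LYP-D3(BJ)/def2-SVP in the gas phase lies 12.1 kcal/mol over the calculated value.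

Now the same saddle point under other levels: keeping the structures of the saddle point and of the minima on both sides as B3LYP-D3(BJ)/def2-SVP gave them, the barrier in electronic energy above the separated molecules in the gas phase is 9.6 kcal/mol at B3LYP-D3(BJ)/def2-SVP, 19.7 kcal/mol at B3LYP/6-31G(d), 8.0 kcal/mol at PBE0-D3(BJ)/def2-SVP, 18.6 kcal/mol at ωB97X-D/def2-TZVP and 17.1 kcal/mol at ωB97M-V/def2-TZVP. Then the shifts against the geometry's own level, one at a time. In electronic energy in the gas phase, the change from B3LYP-D3(BJ)/def2-SVP to B3LYP/6-31G(d)//B3LYP-D3(BJ)/def2-SVP raises the barrier, counted from the separated molecules, by 10.1 kcal/mol. In electronic energy in the gas phase, the change from B3LYP-D3(BJ)/def2-SVP to PBE0-D3(BJ)/def2-SVP//B3LYP-D3(BJ)/def2-SVP lowers the barrier, counted from the separated molecules, by 1.6 kcal/mol. In electronic energy in the gas phase, the change from B3LYP-D3(BJ)/def2-SVP to ωB97X-D/def2-TZVP//B3LYP-D3(BJ)/def2-SVP raises the barrier, counted from the separated molecules, by 9.0 kcal/mol.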